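Here is today's case, and take it slowly: `O=[C:4]([N:9]=[N+:7]=[N-:8])[C:6]1(c2ccccc2)CC1>>[N:8]#[N:7].O=[C:4]=[N:9][C:6]1(c2ccccc2)CC1`. Which bonds have to be made and broken? C6-N9 has to form, while C6-C4 and N9-N7 have to break: one new bond and two lost ones.

Now read the left side with me. C4 is the carbonyl carbon, and it has three neighbours: the oxygen, C6 and N9. N9 opens a chain of three nitrogens, N9, N7 and N8, with a positive formal charge on N7 and a negative formal charge on N8. C6 belongs to a three-membered carbon ring and also bears a phenyl group.

What leaves? N7 and N8 leave as a nitrogen molecule, and N7-N8 rises to a triple bond. What stays behind? The oxygen, C4 and N9 now form a row joined by double bonds, so C4-N9 rises to a double bond. Where does C6 go? It moves from C4 to N9, and it carries the phenyl group and the intact three-membered ring along with it.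

Count the bonds to check your reading. C4 has four bonds on each side of the arrow, and N9 has three on each side. The formal charges of the left side are gone on the right, where both products are drawn neutral. Everything in the phenyl group and the three-membered ring stays as drawn.

So the whole change sits on five atoms. How high is the saddle point between these two sides?

Each number in a solvent rests on single points at the gas-phase geometries, in electronic energy at B3LYP-D3(BJ)/def2-SVP, and is set against the gas phase; the barrier is counted from the minimum at the reactant end of the path; up to 0.5 kcal/mol counts as about the same. For this rearrangement the calculation gives a barrier of 37.0 kcal/mol in the gas phase. The conductor-like model lowers the barrier by 0.8 kcal/mol in acetonitrile and lowers it by 0.5 kcal/mol in toluene: the second counts as about the same as in the gas phase. SMD lowers the barrier by 0.1 kcal/mol in acetonitrile and leaves it unchanged to the tenth of a kcal/mol in toluene: both count as about the same as in the gas phase. For acetonitrile SMD leaves the barrier 0.7 kcal/mol above the conductor-like model's, the larger of the two gaps between the models. The charges are IAO charges. The labelled atoms are the carbonyl carbon C4, the ring carbon C6 and the three chain nitrogens N9, N7 and N8, and at them C6-N9 forms, C6-C4 and N9-N7 break, C4-N9 rises to a double bond and N7-N8 rises to a triple bond. The labelled atoms bear 0.40 e less charge, whatever its sign, at the transition state than at the reactant end of the path. Of every 100 steps computed alike whose labelled atoms bear over 0.10 e less charge, signs aside, at the transition state, acetonitrile in the conductor-like model lowers the barrier in 31, leaves it about the same in 36 and raises it in 33: this step is one of the 31 with the lower barrier; in SMD acetonitrile leaves this step's barrier about the same. B3LYP-D3(BJ)/def2-SVP puts this step's gas-phase barrier too high: on the same geometries ωB97M-V/def2-TZVP gives 29.3 kcal/mol.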